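Let us start at the reactant end of the path, with every bond still as drawn. The molecule is `C=[CH:6][O:8][C:1](=O)[NH:2]N`. Read it with me. C6 is a vinyl carbon, and it hangs on the oxygen O8. O8 is bonded to the carbonyl carbon C1, and C1 carries the nitrogen N2, which in turn bears a second nitrogen. What comes out at the other end? Two molecules: `O=[C:1]=[O:8]` and `C=[CH:6][NH:2]N`.

Now compare the two sides and list what has to happen. N2-C6 forms. C6-O8 breaks. N2-C1 breaks as well. O8 stays on C1 and leaves with it, while the vinyl group passes from oxygen to nitrogen. Which atoms are involved? C6, O8, C1 and N2, and at the transition state these reacting atoms form a ring of four atoms.

That leaves you with questions the drawing alone cannot settle. Where on the path does the transition state lie? How high is it? And do the three bonds change at once or in sequence?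

Two conventions, and then we walk. On the vocabulary, by bond order is meant the Wiberg bond order in the IAO basis, by charge the IAO charge. On the energies, what follows is electronic energy at B3LYP-D3(BJ)/def2-SVP in the gas phase wherever nothing else is named, with each barrier counted from the minimum at the reactant end of the path.

Our opening stop lies on the way up, and there are three distances for you to watch there: the gap between the nitrogen and the vinyl carbon, the bond from that carbon to oxygen, and the bond that holds the nitrogen to the carbonyl carbon. In the calculation, 25% into the stretch of the path in which the bonds change, the electronic energy at B3LYP-D3(BJ)/def2-SVP in the gas phase stands at 46.6 kcal/mol above the minimum at the reactant end of the path; N2-C6 is 1.99 Å long (bond order 0.24), C6-O8 is 1.59 Å long (0.79), N2-C1 is 1.45 Å long (0.92).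

Where is the top? The computed path says that the transition state lies at 38% of the stretch of the path in which the bonds change. How high is it? The climb comes out as a 57.5 kcal/mol barrier in electronic energy above the minimum at the reactant end of the path at B3LYP-D3(BJ)/def2-SVP in the gas phase. A second energy on the same geometry yields a 57.0 kcal/mol barrier in electronic energy above the minimum at the reactant end of the path at ωB97M-V/def2-TZVP//B3LYP-D3(BJ)/def2-SVP in the gas phase.

Now the question of sequence. Keep your eye on the nitrogen, which sits in two of the changing bonds: it has one bond to make and one to give up. As for these two, along the path N2-C6 changes before N2-C1. And what of the oxygen side set against the same carbonyl bond? Here along the path N2-C1 lags behind C6-O8.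

Walk on to the product end. Look at the same three distances again, and ask yourself how much still connects the departing three-atom fragment to the nitrogen it leaves. At that end, 100% into the stretch of the path in which the bonds change, the electronic energy at B3LYP-D3(BJ)/def2-SVP in the gas phase stands at 0.2 kcal/mol below the minimum at the reactant end of the path; N2-C6 is 1.40 Å long (bond order 1.10), C6-O8 is 2.70 Å long (0.00), N2-C1 is 2.19 Å long (0.16).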